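`CCC[C:9]#[N+:1][S-:5].C1CC1[CH:3]=[CH2:7]>>CCC[C:9]1=[N:1][S:5][C@@H:3](C2CC2)[CH2:7]1`

`CCC[C:9]#[N+:1][S-:5].c1csc([CH:3]=[CH2:7])c1>>CCC[C:9]1=[N:1][S:5][C@H:3](c2cccs2)[CH2:7]1`

One class holds both reactions shown: taken from left to right as drawn, either one is a 1,3-dipolar cycloaddition of a nitrile sulfide to an alkene.

Same in both reactions: the left-hand side holds the nitrile sulfide, whose propyl group stands on C9. C9 has a triple bond to N1, and N1 is bonded to S5, with a formal plus charge on N1 and a formal minus charge on S5. Its partner on that side is an alkene with a C3-C7 double bond, C7 being a methylene end. The right-hand side of each reaction is one molecule, built on a five-membered ring with one nitrogen and one sulfur in it. Going round that ring: C9, N1, S5, C3, C7, and back to C9. The right-hand side has two bonds that the left-hand side lacks: C9-C7 forms, and S5-C3 forms. No bond is gone altogether. C9-N1 drops to a double bond, C7-C3 drops to a single bond, and the formal charges on N1 and S5 are gone. The one change between the reactions is the group on C3: a cyclopropyl group in the cyclopropyl member, a 2-thienyl group in the 2-thienyl member. It sits directly on an atom whose bonds change: on the left C3 is the alkene carbon, on the right the ring carbon between S5 and C7.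

Two reaction energies within 1.0 kcal/mol of each other are too close to call; otherwise the more negative one is named as the lower; what is compared throughout is the electronic reaction energy at B3LYP-D3(BJ)/def2-SVP; one definition serves both members: right-hand side less left-hand side, taken between the separate, relaxed molecules of the two sides; structures are not part of the comparison: reactants and products are the gas-phase ones in both media.

For the reaction energy in the gas phase the calculation returns -43.8 kcal/mol for the cyclopropyl member and -41.3 kcal/mol for the 2-thienyl member; the difference comes to 2.5 kcal/mol, and the lower value belongs to the cyclopropyl member.

The cyclopropyl member's reaction energy in a conductor-like polarizable continuum model of acetonitrile amounts to -41.3 kcal/mol, the 2-thienyl member's to -38.6 kcal/mol: a difference of 2.7 kcal/mol, and the cyclopropyl member lies lower.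

On paper, the 2-thienyl member's reaction forwards and the cyclopropyl member's backwards add up to an exchange, whose energy is the 2-thienyl member's reaction energy less the cyclopropyl member's.

As the medium changes, the cyclopropyl member's reaction energy shifts by +2.5 kcal/mol, the 2-thienyl member's by +2.7 kcal/mol; the difference between the two changes by 0.2 kcal/mol, from +2.5 kcal/mol to +2.7 kcal/mol.

From 621 reactions of this class 1,131 pairs were formed and counted: a pair's difference changes by a median of 0.8 kcal/mol, against 2.7 kcal/mol for a reaction energy alone, both as sizes; in eight pairs out of ten the change is 1.6 kcal/mol or less; a lower member can be named in the gas phase in 879 pairs: in the conductor-like model of acetonitrile the same member is lower in 811, the other in 2, and the call is too close in 66; this pair was itself counted.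

If a further pair from the class is to be judged, take the difference as it stands in the gas phase and use that value in the conductor-like model of acetonitrile: eight pairs out of ten stay within 1.6 kcal/mol; the ranking is kept in 811 of 879 ranked pairs; single reaction energies are shifted at least twice as much, 2.7 kcal/mol against 0.8 kcal/mol in the median; agreement between the two settings is counted; the accuracy of the continuum model is a separate matter.

This pair: a change of 0.2 kcal/mol in the difference, within the 1.6 kcal/mol that covers eight pairs in ten; the cyclopropyl member stays the lower member, in the gas phase and in the conductor-like model of acetonitrile.

How often such an estimate holds was counted on some computed cases of the class; for further cases it may hold less often.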